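`CC(=O)O[C:11]1=[CH:13][CH:1]=[C:3](C)[CH2:7][CH2:10]1.[CH:8]#[CH:5]`

Where do H7 and H10 stand, between the ring carbons they leave and the alkyne carbons they reach, at the top of this step?

The step as drawn: `CC(=O)O[C:11]1=[CH:13][CH:1]=[C:3](C)[CH2:7][CH2:10]1.[CH:8]#[CH:5]>>CC(=O)O[c:11]1[cH:13][cH:1][c:3](C)[cH:7][cH:10]1.[CH2:8]=[CH2:5]`.

As drawn, from left to right, this step is a transfer of two hydrogens from a cyclohexadiene to an alkyne, drawn as one step.

Partner A is `CC(=O)O[C:11]1=[CH:13][CH:1]=[C:3](C)[CH2:7][CH2:10]1`, which bears C1, H10, C3, C7, H7, C10, C11 and C13, and partner B is `[CH:8]#[CH:5]`, which bears C5 and C8.

Reading partner A: it has a six-membered ring in which C11-C13 and C1-C3 are drawn double. The ester group hangs from C11 through its oxygen, and a methyl group sits on C3. C7 and C10 are neighbouring ring carbons with two hydrogens each; C7 is joined to C3, and C10 is joined to C11. H7 sits on C7 and H10 on C10. C8 and C5, the partner B carbons, are neighbours too, joined by a triple bond. Two bonds form, H7-C8 and H10-C5. Two break, H7-C7 and C10-H10. The ring ends as a benzene ring carrying the same two groups, and C8-C5 drops to a double bond.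

That leaves several open questions. Do all four bonds change in one event? Do the two hydrogens keep pace? Which partner gives up charge, and what does the bending cost each one?

Start with the lengths. On the ring side, the path begins with H7-C7 measuring 1.10 Å at the reactant end of the path and C10-H10 measuring 1.11 Å. On the alkyne side, it finishes with H7-C8 measuring 1.09 Å at the product end of the path and H10-C5 measuring 1.09 Å. Between those ends, the saddle point has H7-C8 at 1.50 Å and H10-C5 at 1.47 Å and H7-C7 at 1.27 Å and C10-H10 at 1.26 Å at the transition state.

Bond orders come next. The charges are IAO charges and the bond orders are of Wiberg's kind, in the IAO basis, at B3LYP-D3(BJ)/def2-SVP. For the two new bonds, the bond order of H7-C8 at the transition state, 0.33, and that of H10-C5, 0.34, are about the same. For the two old bonds, the bond order of H7-C7 at the transition state, 0.59, and that of C10-H10, 0.58, are about the same.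

Where between reactant and product does the saddle point lie? On average the four forming and breaking bonds stand at 36% of their change in bond order at the transition state, and at the transition state, H7-C8, H10-C5, H7-C7 and C10-H10 are about equally far along. The transition state is early.

Do the pairs keep pace over the whole path? Along the path H10-C5 and H7-C8 change together, and along the path H7-C7 and C10-H10 change together. The optimised structure has a synchronicity of 0.98 at the transition state. The path has a single stage.

Which partner gives electrons? In the calculation, partner A has given up 0.09 e of charge at the transition state, and partner B has taken up 0.09 e of charge at the transition state. On the orbital side, the gap from the HOMO of partner A to the LUMO of partner B at B3LYP-D3(BJ)/def2-SVP, 6.6 eV, is smaller than the gap from the HOMO of partner B to the LUMO of partner A at B3LYP-D3(BJ)/def2-SVP, 7.2 eV.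

Now the energies. The level is ωB97M-V/def2-TZVP//B3LYP-D3(BJ)/def2-SVP in the gas phase, the energies are given in free energy (harmonic, 1 M) and a barrier is counted from the complex of the two partners, unless something else is named. What does it cost to bend each partner into its saddle-point shape? The electronic distortion energy of partner A at B3LYP-D3(BJ)/def2-SVP in the gas phase, 26.3 kcal/mol, is larger than that of partner B, 13.4 kcal/mol. The two bent partners then meet with an electronic interaction energy of -18.2 kcal/mol between the two distorted partners at the transition state at B3LYP-D3(BJ)/def2-SVP in the gas phase.

How high is the climb? The calculation gives a 35.9 kcal/mol barrier in free energy (harmonic, 1 M) above the complex of the two partners at ωB97M-V/def2-TZVP//B3LYP-D3(BJ)/def2-SVP in the gas phase.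

And where does the step end? The path closes on a -46.2 kcal/mol reaction energy in free energy (harmonic, 1 M) between the minima at the two ends of the path at ωB97M-V/def2-TZVP//B3LYP-D3(BJ)/def2-SVP in the gas phase.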